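In `C/[N:5]=[N+:6](\C)[N-:4]C.C1[CH:3]=[CH:9]1>>C[N:5]1[N:6](C)[N:4](C)[C@H:9]2C[C@@H:3]12` no bond breaks: N5-C3 forms and N4-C9 forms. The step drawn here, read from left to right, is a 1,3-dipolar cycloaddition of an azimine to an alkene. N5-N6 drops to a single bond, and C3-C9 drops to a single bond. The azimine `C/[N:5]=[N+:6](\C)[N-:4]C` is an open chain of three nitrogen atoms, each bearing one methyl group: N5 at one end, N6 in the middle with the formal positive charge, and N4 at the other end with the formal negative charge. The alkene `C1[CH:3]=[CH:9]1` is cyclopropene, a three-membered ring of C3, C9 and one methylene carbon, with one hydrogen on each of C3 and C9. In the product `C[N:5]1[N:6](C)[N:4](C)[C@H:9]2C[C@@H:3]12`, N5, N6, N4, C9 and C3 make a five-membered ring that shares C3 and C9 with the three-membered ring, and all three nitrogen atoms are formally neutral. Every barrier is taken from the separated molecules; every barrier here is an electronic energy at B3LYP-D3(BJ)/def2-SVP; nothing was optimised in a solvent model: the gas-phase geometries are kept, and the energy in such a model is computed on them as they are. This step has a barrier of 8.4 kcal/mol in the gas phase and one of 10.4 kcal/mol in a conductor-like polarizable continuum model of acetonitrile, a shift of +2.0 kcal/mol with the change of medium. Looking at all 203 counted steps of this class, the same change of medium shifts the barrier by +4.1 kcal/mol in the median, and by +1.7 kcal/mol to +6.3 kcal/mol in eight of ten; this step is one of the counted; it lies within that span. If a further step of this class is in question, the class's rule gives that step's barrier in the conductor-like model of acetonitrile as the one in the gas phase plus 4.1 kcal/mol, in most cases within 2.4 kcal/mol, the span's greatest distance from the median; no error of a continuum model is in that margin, only the spread of the shift; the margin of this class is larger than half of its median shift (2.4 kcal/mol against 4.1 kcal/mol): in eight of ten counted steps the barrier shifts the same way, by +1.7 kcal/mol at one end and +6.3 kcal/mol at the other. With this step's own numbers the rule reads 8.4 kcal/mol plus 4.1 kcal/mol, or 12.5 kcal/mol, while the conductor-like model of acetonitrile gives 10.4 kcal/mol; the gap, 2.1 kcal/mol, lies inside the margin; the barrier in the gas phase, left as it is, lies 2.0 kcal/mol from the value computed in the conductor-like model of acetonitrile: nearer than the rule's estimate.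

How often such an estimate holds was counted on some computed cases of the class; for further cases it may hold less often.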